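How high is the barrier of this step, when I keep seeing several numbers quoted for one saddle point?

Begin with the bonds to be made, in the step as drawn: `Brc1ccc([C:7]#[N+:1][CH2-:3])cc1.CCN(C)[C:4]#[N:9]>>CCN(C)[C:4]1=[N:9][CH2:3][N:1]=[C:7]1c1ccc(Br)cc1`. Two new bonds are needed: C7-C4 and C3-N9. None is drawn as broken. C7 carries the bromophenyl ring, N1 bears the formal plus charge and C3 the formal minus charge. C4 carries the nitrogen with its ethyl and methyl groups, and the triple bond C4-N9 of the cyano group stands as a double bond in the product, as does the triple bond N1-C7. The product `CCN(C)C1=NCN=C1c1ccc(Br)cc1` holds a five-membered ring. As drawn, from left to right, this step is a 1,3-dipolar cycloaddition of a nitrile ylide to a cyano group.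

Between the two ends of this step lies one saddle point, and your question splits in three. From which starting point is the climb counted? What happens to it when the level of theory changes on the same geometries? What does a continuum solvent model do to it?

Every number needs its convention: the level is ωB97M-V/def2-TZVP//B3LYP-D3(BJ)/def2-SVP in the gas phase, the energies are given in electronic energy and a barrier is counted from the separated molecules, unless something else is named. On that footing the step has a barrier of 7.9 kcal/mol at ωB97M-V/def2-TZVP//B3LYP-D3(BJ)/def2-SVP in the gas phase, in electronic energy, above the separated molecules.

Now the starting point. Two partners can also sit together as a complex, the minimum at the reactant end of the path, and that minimum is a starting point of its own. The same saddle point shows a barrier of 16.2 kcal/mol at ωB97M-V/def2-TZVP//B3LYP-D3(BJ)/def2-SVP in the gas phase, in electronic energy, above the complex of the two partners. For the gap between the two zeros, counted from the complex of the two partners the barrier in electronic energy at B3LYP-D3(BJ)/def2-SVP in the gas phase is 10.5 kcal/mol higher than counted from the separated molecules. Keep basis-set superposition in mind: with a double-zeta basis, partners that sit close use each other's basis functions, so the complex and the saddle point both come out a few kcal/mol too low relative to the separated molecules.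

Now keep the geometries and change only the method for the energy. Side by side, the barrier in electronic energy above the separated molecules in the gas phase, always with the saddle point and the minima on both sides as optimised at B3LYP-D3(BJ)/def2-SVP, comes to 5.6 kcal/mol at B3LYP-D3(BJ)/def2-SVP, 6.4 kcal/mol at PBE0-D3(BJ)/def2-TZVP, 7.6 kcal/mol at ωB97X-D/def2-SVP, 9.7 kcal/mol at ωB97X-D/def2-TZVP and 7.9 kcal/mol at ωB97M-V/def2-TZVP. Set against B3LYP-D3(BJ)/def2-SVP, PBE0-D3(BJ)/def2-TZVP//B3LYP-D3(BJ)/def2-SVP moves the barrier, counted from the separated molecules, by 0.8 kcal/mol: the two values count as about the same; both barriers are in electronic energy in the gas phase. Next, set against B3LYP-D3(BJ)/def2-SVP, ωB97X-D/def2-SVP//B3LYP-D3(BJ)/def2-SVP raises the barrier, counted from the separated molecules, by 2.0 kcal/mol; both barriers are in electronic energy in the gas phase. In the same comparison, set against B3LYP-D3(BJ)/def2-SVP, ωB97X-D/def2-TZVP//B3LYP-D3(BJ)/def2-SVP raises the barrier, counted from the separated molecules, by 4.1 kcal/mol; both barriers are in electronic energy in the gas phase.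

Last, put a continuum around the molecules, one solvent at a time. At B3LYP-D3(BJ)/def2-SVP, in electronic energy, a conductor-like polarizable continuum model of toluene in place of the gas phase raises the barrier, counted from the separated molecules, by 1.7 kcal/mol. In the same solvent, at B3LYP-D3(BJ)/def2-SVP, in electronic energy, the SMD (solvation model based on density) continuum model of toluene in place of the gas phase raises the barrier, counted from the separated molecules, by 4.0 kcal/mol. Moving to the second solvent, at B3LYP-D3(BJ)/def2-SVP, in electronic energy, a conductor-like polarizable continuum model of acetonitrile in place of the gas phase raises the barrier, counted from the separated molecules, by 3.1 kcal/mol. There, at B3LYP-D3(BJ)/def2-SVP, in electronic energy, the SMD (solvation model based on density) continuum model of acetonitrile in place of the gas phase raises the barrier, counted from the separated molecules, by 4.9 kcal/mol.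

Where does the step lead? The step has a -56.9 kcal/mol reaction energy at B3LYP-D3(BJ)/def2-SVP in the gas phase, in electronic energy, between the minima at the two ends of the path. It also has a -63.0 kcal/mol reaction energy at ωB97M-V/def2-TZVP//B3LYP-D3(BJ)/def2-SVP in the gas phase, in electronic energy, between the minima at the two ends of the path.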